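What is "the barrier" of this step, when one saddle point can be quoted as several different numbers?

Let us begin with what sits on the reacting atoms in the drawing: `Fc1ccccc1[C:1]#[N+:3][S-:6].FC(F)[C:7]#[CH:5]>>Fc1ccccc1-[c:1]1[n:3][s:6][cH:5][c:7]1C(F)F`. C1 carries the fluorophenyl ring and is bound to N3, which carries S6. N3 bears the formal positive charge and S6 the formal negative one. In the other molecule C7 carries the difluoromethyl group, and its neighbour C5 carries a hydrogen. Two bonds form: C1-C7 and S6-C5. The product is drawn with a five-membered ring that holds nitrogen and sulfur side by side.

The step drawn here, read from left to right, is a 1,3-dipolar cycloaddition of a nitrile sulfide to an alkyne.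

From these structures the forecaster reasoned that the filled orbital of the dipole would meet the empty orbital of the alkyne. It thought the difluoromethyl group would lower that empty orbital and speed the addition. The fluorophenyl ring was expected to stabilise the dipole mildly and raise the barrier. The forecaster judged that forming an aromatic ring with two new sigma bonds from a weakly bound dipole would make the step strongly downhill. It also reasoned that the weaker bonds of sulfur would keep the release of energy short of extreme.

Now we need a convention. What follows is electronic energy at ωB97M-V/def2-TZVP on geometries from B3LYP-D3(BJ)/def2-SVP in the gas phase wherever nothing else is named, with each barrier counted from the separated molecules. On that footing the saddle point has an 8.2 kcal/mol barrier in electronic energy above the separated molecules at ωB97M-V/def2-TZVP//B3LYP-D3(BJ)/def2-SVP in the gas phase. The blind forecast of 13.0 kcal/mol for the barrier in electronic energy above the separated molecules at ωB97M-V/def2-TZVP//B3LYP-D3(BJ)/def2-SVP in the gas phase lies 4.8 kcal/mol over the calculated value.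

Next we walk through the kinds of energy, starting from that bare electronic value. The first stop is an 8.7 kcal/mol barrier in electronic energy with zero-point energy above the separated molecules at ωB97M-V/def2-TZVP//B3LYP-D3(BJ)/def2-SVP in the gas phase. Going from electronic energy to electronic energy with zero-point energy at B3LYP-D3(BJ)/def2-SVP in the gas phase moves the barrier, counted from the separated molecules, by 0.5 kcal/mol, which counts as about the same. The next quantity is the heat taken up at constant pressure on the way from the reactants to the saddle point. The calculation gives an 8.5 kcal/mol barrier in enthalpy above the separated molecules at ωB97M-V/def2-TZVP//B3LYP-D3(BJ)/def2-SVP in the gas phase. Going from electronic energy to enthalpy at B3LYP-D3(BJ)/def2-SVP in the gas phase moves the barrier, counted from the separated molecules, by 0.3 kcal/mol, which counts as about the same.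

Free energy is the next stop, with a 21.3 kcal/mol barrier in free energy (harmonic, 1 atm) above the separated molecules at ωB97M-V/def2-TZVP//B3LYP-D3(BJ)/def2-SVP in the gas phase. Going from electronic energy to free energy (harmonic, 1 atm) at B3LYP-D3(BJ)/def2-SVP in the gas phase raises the barrier, counted from the separated molecules, by 13.2 kcal/mol. A different treatment of the low modes gives a 22.3 kcal/mol barrier in free energy (low modes after Grimme, 1 atm) above the separated molecules at ωB97M-V/def2-TZVP//B3LYP-D3(BJ)/def2-SVP in the gas phase. A change of standard state gives a 19.4 kcal/mol barrier in free energy (harmonic, 1 M) above the separated molecules at ωB97M-V/def2-TZVP//B3LYP-D3(BJ)/def2-SVP in the gas phase. Both changes at once give a 20.4 kcal/mol barrier in free energy (low modes after Grimme, 1 M) above the separated molecules at ωB97M-V/def2-TZVP//B3LYP-D3(BJ)/def2-SVP in the gas phase.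

Now let us hold the geometries still and vary the method. Keeping the structures of the saddle point and of the minima on both sides as B3LYP-D3(BJ)/def2-SVP gave them, the barrier in electronic energy above the separated molecules in the gas phase is 3.9 kcal/mol at B3LYP-D3(BJ)/def2-SVP, 10.3 kcal/mol at M06-2X/def2-TZVP, 10.0 kcal/mol at ωB97X-D/6-311+G(d,p) and 8.2 kcal/mol at ωB97M-V/def2-TZVP. Against the geometry's own level, going from B3LYP-D3(BJ)/def2-SVP to M06-2X/def2-TZVP//B3LYP-D3(BJ)/def2-SVP, in electronic energy in the gas phase, raises the barrier, counted from the separated molecules, by 6.4 kcal/mol. The third method compares like this: going from B3LYP-D3(BJ)/def2-SVP to ωB97X-D/6-311+G(d,p)//B3LYP-D3(BJ)/def2-SVP, in electronic energy in the gas phase, raises the barrier, counted from the separated molecules, by 6.1 kcal/mol.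

Continuum solvent comes last. For the polar medium, going from the gas phase to a conductor-like polarizable continuum model of acetonitrile at B3LYP-D3(BJ)/def2-SVP, in electronic energy, raises the barrier, counted from the separated molecules, by 3.0 kcal/mol, and going from the gas phase to the SMD (solvation model based on density) continuum model of acetonitrile at B3LYP-D3(BJ)/def2-SVP, in electronic energy, raises the barrier, counted from the separated molecules, by 3.3 kcal/mol. For the second medium, going from the gas phase to a conductor-like polarizable continuum model of toluene at B3LYP-D3(BJ)/def2-SVP, in electronic energy, raises the barrier, counted from the separated molecules, by 1.5 kcal/mol, and going from the gas phase to the SMD (solvation model based on density) continuum model of toluene at B3LYP-D3(BJ)/def2-SVP, in electronic energy, raises the barrier, counted from the separated molecules, by 2.3 kcal/mol.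

That leaves the place where the step leads. The path has a -85.1 kcal/mol reaction energy in electronic energy between the minima at the two ends of the path at ωB97M-V/def2-TZVP//B3LYP-D3(BJ)/def2-SVP in the gas phase. The same path has a -76.1 kcal/mol reaction energy in electronic energy between the minima at the two ends of the path at B3LYP-D3(BJ)/def2-SVP in the gas phase. The step also has a -91.6 kcal/mol reaction energy in electronic energy between the separate, relaxed molecules of the two sides at ωB97M-V/def2-TZVP//B3LYP-D3(BJ)/def2-SVP in the gas phase. The blind forecast of -62.0 kcal/mol for the reaction energy in electronic energy between the separate, relaxed molecules of the two sides at ωB97M-V/def2-TZVP//B3LYP-D3(BJ)/def2-SVP in the gas phase lies 29.6 kcal/mol over the calculated value.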